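Student: What happens along the path when this compound closes its new ring?

Tutor: Let us take it slowly, atom by atom, and start with the drawing: `c1ccc([C:2]#[N+:3][N-:5][C:8](C2OCCO2)=[CH2:4])cc1>>c1ccc([C:2]2=[N:3][N:5]=[C:8](C3OCCO3)[CH2:4]2)cc1`. On the left, C2 carries the phenyl ring and is drawn with a triple bond to N3, which bears a formal plus charge. N3 is bonded to N5, which bears a formal minus charge, and N5 is bonded to C8. C8 carries a five-membered ring with two oxygen atoms and is joined by a double bond to C4. C4 is a methylene end: it has two hydrogens and is bonded to C8 alone. C2 and C4 are therefore the two ends of the reacting chain.

On the right, C2-C4 is the new bond, and C4 still has its two hydrogens. C2-N3 is drawn triple on the left and double on the right. N5-C8 rises to a double bond, and C8-C4 drops to a single bond. The right side is drawn with no formal charges. The ring closed in this drawing has five members, two of them nitrogen, and the phenyl ring and the ring with two oxygen atoms appear unchanged on both sides.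

As drawn, from left to right, this step is a 1,5-electrocyclisation of an N-vinyl nitrile imine.

A word on conventions: energies are given in electronic energy at B3LYP-D3(BJ)/def2-SVP in the gas phase, unless something else is named, and a barrier is counted from the minimum at the reactant end of the path. In the same way, by bond order is meant the Wiberg bond order in the IAO basis.

Now the path, read from the reactant end. Where does the transition state lie? The transition state comes at 33% of the stretch of the path in which the bonds change. The bond to look at there is C2-C4. 33% into the stretch of the path in which the bonds change, the electronic energy at B3LYP-D3(BJ)/def2-SVP in the gas phase stands at 17.6 kcal/mol above the minimum at the reactant end of the path; C2-C4 is 2.39 Å long (bond order 0.33).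

How high is the barrier of this step? The step has a 17.6 kcal/mol barrier in electronic energy above the minimum at the reactant end of the path at B3LYP-D3(BJ)/def2-SVP in the gas phase. Beside it stands a 14.0 kcal/mol barrier in electronic energy above the minimum at the reactant end of the path at ωB97M-V/def2-TZVP//B3LYP-D3(BJ)/def2-SVP in the gas phase.

How far has the bond change come at the transition state? Judged by how far the bond change has come at the transition state, 28% (under 40% early, over 60% late), the transition state is early; the per cent of the stretch says where it lies on the way, which is another measure. The path has a single stage.

Now stay with the new bond. Where along the path does C2-C4 reach the midpoint of its change? C2-C4 is half changed at 49% of the stretch of the path in which the bonds change.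

Then look at C2-C4 once more. 96% into the stretch of the path in which the bonds change, the electronic energy at B3LYP-D3(BJ)/def2-SVP in the gas phase stands at 20.0 kcal/mol below the minimum at the reactant end of the path; C2-C4 is 1.68 Å long (bond order 0.95). At 96% of that stretch the path is not yet at its end: the energy there lies 18.4 kcal/mol above the minimum at the product end of the path. The calculation finds a reaction energy in electronic energy between the minima at the two ends of the path at B3LYP-D3(BJ)/def2-SVP in the gas phase that comes to -38.4 kcal/mol. On the same geometries the more reliable ωB97M-V/def2-TZVP gives this step a reaction energy of -49.7 kcal/mol.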